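I read the drawing. The reaction of the 3-furyl member is `CC(C)/[CH:9]=[S+:7]/[O-:1].C/[CH:4]=[CH:2]\c1ccoc1>>CC(C)[C@@H:9]1[S:7][O:1][C@@H:2](c2ccoc2)[C@H:4]1C`. The partner `CC(C)/[CH:9]=[S+:7]/[O-:1]` has an isopropyl group on C9, and S7 stands between C9 and O1. The alkene `C/[CH:4]=[CH:2]\c1ccoc1` has a methyl group on C4 and the 3-furyl ring on C2. In the ethyl member the alkene is `CC/[CH:2]=[CH:4]\C`: the methyl group stays on C4, and an ethyl group stands on C2. That is the one change.

Now I place it. Two bonds form: C9-C4 and O1-C2. The ring that closes has five atoms: C9, S7, O1, C2 and C4. C2 is a carbon of the alkene and one end of the new O1-C2 bond. The varied group sits directly on an atom that takes a new bond. I take the exo transition state in both members.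

What would one expect from this? The forecaster reasoned that conjugation with the ring would tighten the orbital match between alkene and partner. It expected the ring to spread partial charge at C2 as the carbon-oxygen bond formed. The ethyl group should offer no such capacity to spread charge. The forecaster judged that the loss of conjugation at C2 would be partial at the transition state. The forecaster concluded that the 3-furyl member would have the lower barrier. It also guessed a size for the gap.

Energies are given in electronic energy at ωB97M-V/def2-TZVP//B3LYP-D3(BJ)/def2-SVP in the gas phase, unless something else is named, and a barrier is counted from the separated molecules. The blind forecast that the 3-furyl member would have the lower barrier does not hold: the barrier in electronic energy above the separated molecules at ωB97M-V/def2-TZVP//B3LYP-D3(BJ)/def2-SVP in the gas phase for the 3-furyl member, 20.4 kcal/mol, is higher than that for the ethyl member, 18.7 kcal/mol. On the size of the gap, the blind forecast of 3.0 kcal/mol for the gap by which the 3-furyl member would lie below the other, both barriers taken in electronic energy above the separated molecules at ωB97M-V/def2-TZVP//B3LYP-D3(BJ)/def2-SVP in the gas phase, came out 4.7 kcal/mol too large. I fix the effect of the change on C2: the barrier in electronic energy above the separated molecules at ωB97M-V/def2-TZVP//B3LYP-D3(BJ)/def2-SVP in the gas phase of the 3-furyl member lies 1.7 kcal/mol above that of the ethyl member.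

Now I look inside each transition state. By bond order is meant the Wiberg bond order in the IAO basis, by charge the IAO charge, at B3LYP-D3(BJ)/def2-SVP. The change sits on C2, and I ask about O1-C2. How far has it come in each member? The two members are about the same in the share of its change in bond order that O1-C2 has made, the charge on C9, the charge on O1 and the charge on C4, all at the transition state. I turn to the other new bond, C9-C4. The share of its change in bond order that C9-C4 has made at the transition state of the ethyl member, 39%, is smaller than that at the transition state of the 3-furyl member, 47%. At the transition state of the 3-furyl member, C9-C4 is further along than O1-C2. What about the carbon that carries the varied group? The charge on C2 at the transition state of the 3-furyl member, -0.07 e, is more negative than that at the transition state of the ethyl member, -0.04 e. Where do the two saddle points stand on the path? The transition state is early in both members. Where does the step end? The reaction energy in electronic energy between the separate, relaxed molecules of the two sides at ωB97M-V/def2-TZVP//B3LYP-D3(BJ)/def2-SVP in the gas phase for the ethyl member, -37.3 kcal/mol, is lower than that for the 3-furyl member, -34.2 kcal/mol.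

I finish with a second pair of barriers. I note a barrier for the ethyl member of 7.8 kcal/mol in electronic energy above the separated molecules at B3LYP-D3(BJ)/def2-SVP in the gas phase. Beside it stands a barrier for the 3-furyl member of 8.8 kcal/mol in electronic energy above the separated molecules at B3LYP-D3(BJ)/def2-SVP in the gas phase.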